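The forecaster reasoned from the structures alone: `CO[c:2]1o[cH:1][cH:9][cH:8]1.C1CC([CH:7]=[O:4])C1>>CO[C@:2]12O[C@H:1]([CH:9]=[CH:8]1)[O:4][C@H:7]2C1CCC1`.

As drawn, from left to right, this step is a hetero-Diels-Alder reaction of a diene with a heterodienophile.

Partner A is `CO[c:2]1[cH:8][cH:9][cH:1]o1`, which bears C1, C2, C8 and C9, and partner B is `[O:4]=[CH:7]C1CCC1`, which bears O4 and C7. Partner A is a five-membered ring of four carbons and one oxygen, with a methoxy group on C2. C1 and C2 are the two ring carbons joined to that oxygen, and C8 and C9 lie between them. Partner B is an aldehyde: its carbonyl carbon C7 carries a cyclobutyl group and a hydrogen, and its carbonyl oxygen is O4. Two bonds form in this step, C2-C7 and C1-O4. In the drawn product C7-O4 drops to a single bond, C2-C8 and C9-C1 drop to single bonds, and C8-C9 rises to a double bond. The ring oxygen now bridges C1 and C2, and C2 ends up bound to the methoxy oxygen, the bridging oxygen, C7 and C8. The path at issue is the exo one, and its reacting atoms form a ring of six atoms at the transition state.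

The forecaster reasoned that the methoxy group would make partner A the electron-rich side of the step. It reasoned that the aldehyde would be the electron-poor side, with electrons expected to flow from partner A to partner B. The forecaster expected C2-C7 to be fairly well developed at the transition state because the methoxy group should stabilise positive character at C2 (a mistaken argument, since that stabilisation favours bonding of an electrophile at the far carbon C1, not at C2). C1-O4 should be the longer of the two forming bonds. The forecaster concluded that the transition state would be central. On the energy side, partner A should have to give up the stabilisation of its ring. As an alkyl aldehyde without an electron-withdrawing group, partner B should bring no activation to the step. Joining two molecules should also cost entropy. The forecaster judged that the cyclobutyl group would add a slight further cost.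

The optimised transition state has C2-C7 at 1.90 Å at the transition state. The forecast of 2.05 Å for C2-C7 proved 0.15 Å too long, which counts as a hit. The new carbon-oxygen bond appears as C1-O4 at 2.03 Å. The forecast of 2.25 Å for C1-O4 proved 0.22 Å too long. The path ends with C2-C7 at 1.57 Å at the product end of the path and C1-O4 at 1.44 Å.

For bonding and charge at the saddle point, charges are IAO charges and bond orders are Wiberg bond orders in the IAO basis, at B3LYP-D3(BJ)/def2-SVP. The two forming bonds have a bond order of 0.54 for C2-C7 at the transition state and a bond order of 0.35 for C1-O4. C2-C7 stands at 59% of its change in bond order, and C1-O4 stands at 38% of its change in bond order. On average the two forming bonds stand at 49% of their change in bond order. As for the look of the saddle point, the blind forecast that the transition state would be central holds: this is a central transition state. At the transition state, C1-O4 is less advanced than C2-C7, and along the path the bonds change in one stage.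

Around the ring of partner A, the calculation has a bond order of 1.60 for C8-C9 at the transition state, a bond order of 1.16 for C2-C8 and a bond order of 1.25 for C9-C1. The carbonyl group of partner B has a bond order of 1.35 for C7-O4. Charge moves between the partners as well: partner A has given up 0.27 e of charge at the transition state, and partner B has taken up 0.27 e of charge at the transition state. Atom by atom, O4 carries -0.39 e on O4 at the reactant end of the path and -0.49 e on O4 at the transition state. C1 carries 0.01 e on C1 at the reactant end of the path and 0.17 e on C1 at the transition state. C7 carries 0.26 e on C7 at the reactant end of the path and 0.13 e on C7 at the transition state.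

The energy of the step comes next. Unless the sentence names something else, read every energy as free energy (low modes after Grimme, 1 M) at ωB97M-V/def2-TZVP on geometries from B3LYP-D3(BJ)/def2-SVP in the gas phase and every barrier as measured from the separated molecules. Between its two sides the step has a reaction energy that comes to 13.8 kcal/mol in free energy (low modes after Grimme, 1 M) between the separate, relaxed molecules of the two sides at ωB97M-V/def2-TZVP//B3LYP-D3(BJ)/def2-SVP in the gas phase. The climb to the transition state comes out as a 38.3 kcal/mol barrier in free energy (low modes after Grimme, 1 M) above the separated molecules at ωB97M-V/def2-TZVP//B3LYP-D3(BJ)/def2-SVP in the gas phase. The blind forecast of 33.0 kcal/mol for the barrier in free energy (low modes after Grimme, 1 M) above the separated molecules at ωB97M-V/def2-TZVP//B3LYP-D3(BJ)/def2-SVP in the gas phase proved 5.3 kcal/mol too low.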